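Bonds to make and break in `C[Se:6]c1c(F)c(F)c(F)c(F)c1F.C[C:3](=[O:5])[O:4][OH:1]>>C[Se@:6](c1c(F)c(F)c(F)c(F)c1F)=[O:1].C[C:3]([OH:5])=[O:4]`: Se6-O1 and H1-O5 form, O1-H1 and O1-O4 break. As drawn, from left to right, this step is an oxidation of a selenide to the selenoxide by a peracid. Read the left side atom by atom. Se6 carries a methyl group and a six-membered carbon ring with five fluorines, and it has no bond to oxygen yet. O1 is bonded to O4 and H1. On the right, O1 is bound to Se6 alone, and H1 has landed on O5. C3-O5 drops to a single bond and O4-C3 rises to a double bond, so the acid that leaves has swapped the roles of its two oxygens.

Note for later: the saddle point and the minima on both sides were optimised at B3LYP-D3(BJ)/def2-SVP in gas phase, and every other level here is a single point on those geometries. Open questions, then. How high is the saddle point above the separated molecules? How far does that number differ from one level to the next? And what does each level give for the reaction energy? Here the level is B3LYP-D3(BJ)/def2-SVP in the gas phase, energies are told in electronic energy and a barrier is measured from the separated molecules, save where something else is named.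

Start with the level that found the geometry. Its answer is a barrier of 6.8 kcal/mol in electronic energy above the separated molecules at B3LYP-D3(BJ)/def2-SVP in the gas phase. For the step from left to right, the calculation has a -19.6 kcal/mol reaction energy in electronic energy between the separate, relaxed molecules of the two sides at B3LYP-D3(BJ)/def2-SVP in the gas phase.

Next on my list drops the dispersion term and keeps the basis set. That calculation returns a barrier of 11.2 kcal/mol in electronic energy above the separated molecules at B3LYP/def2-SVP//B3LYP-D3(BJ)/def2-SVP in the gas phase. Alongside it comes a -18.7 kcal/mol reaction energy in electronic energy between the separate, relaxed molecules of the two sides at B3LYP/def2-SVP//B3LYP-D3(BJ)/def2-SVP in the gas phase. At B3LYP-D3(BJ)/def2-SVP, in electronic energy, the D3(BJ) dispersion term lowers the barrier, counted from the separated molecules, by 4.4 kcal/mol.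

Now another functional on the same basis set, dispersion term back in place. Here the calculation arrives at a barrier of 10.8 kcal/mol in electronic energy above the separated molecules at PBE0-D3(BJ)/def2-SVP//B3LYP-D3(BJ)/def2-SVP in the gas phase. On the reaction side stands a -19.5 kcal/mol reaction energy in electronic energy between the separate, relaxed molecules of the two sides at PBE0-D3(BJ)/def2-SVP//B3LYP-D3(BJ)/def2-SVP in the gas phase. In electronic energy in the gas phase, the change from B3LYP-D3(BJ)/def2-SVP to PBE0-D3(BJ)/def2-SVP//B3LYP-D3(BJ)/def2-SVP raises the barrier, counted from the separated molecules, by 4.0 kcal/mol.

The last two levels share one basis set, which differs from the one used so far, and each brings its own functional. For the first of the pair, the saddle point has a barrier of 21.4 kcal/mol in electronic energy above the separated molecules at M06-2X/def2-TZVP//B3LYP-D3(BJ)/def2-SVP in the gas phase. Its reaction entry is a -25.0 kcal/mol reaction energy in electronic energy between the separate, relaxed molecules of the two sides at M06-2X/def2-TZVP//B3LYP-D3(BJ)/def2-SVP in the gas phase. In electronic energy in the gas phase, the change from B3LYP-D3(BJ)/def2-SVP to M06-2X/def2-TZVP//B3LYP-D3(BJ)/def2-SVP raises the barrier, counted from the separated molecules, by 14.6 kcal/mol. For the second of the pair, the saddle point has a barrier of 18.5 kcal/mol in electronic energy above the separated molecules at ωB97M-V/def2-TZVP//B3LYP-D3(BJ)/def2-SVP in the gas phase. Its reaction entry is a -24.7 kcal/mol reaction energy in electronic energy between the separate, relaxed molecules of the two sides at ωB97M-V/def2-TZVP//B3LYP-D3(BJ)/def2-SVP in the gas phase. In electronic energy in the gas phase, the change from B3LYP-D3(BJ)/def2-SVP to ωB97M-V/def2-TZVP//B3LYP-D3(BJ)/def2-SVP raises the barrier, counted from the separated molecules, by 11.7 kcal/mol.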